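`CC(=O)/[CH:9]=[N+:3](\C)[CH2-:1].FC(F)(F)[C:2]#[CH:7]>>CC(=O)[C@@H:9]1[N:3](C)[CH2:1][CH:7]=[C:2]1C(F)(F)F`

`C/[N+:3]([CH2-:1])=[CH:9]\[C:8](C)=O.Br[C:2]#[CH:7]>>C[N:3]1[CH2:1][CH:7]=[C:2](Br)[C@@H:9]1[C:8](C)=O`

Taken from left to right as drawn, the one reaction is a 1,3-dipolar cycloaddition of an azomethine ylide to an alkyne and so is the other.

Same in both members: the azomethine ylide on the left-hand side. N3 carries a methyl group and a formal positive charge, C1 is a methylene end with a formal negative charge, and C9 is double-bonded to N3 and carries the acetyl group. Its partner on the left-hand side is a terminal alkyne, with C2 triple-bonded to C7 and a hydrogen on C7. The right-hand side of the trifluoromethyl member and of the bromo member is one neutral molecule with a ring of five atoms: N3, C1, C7, C2 and C9. Two bonds form in each reaction, C9-C2 and C1-C7, and these close the ring. Neither reaction loses a bond outright. C2-C7 is a double bond on the right-hand side, and the link between N3 and C9 is a single bond there. The formal charges on N3 and C1 are gone. The one changed group stands on C2: the trifluoromethyl group in the trifluoromethyl member, a bromine atom in the bromo member. On the left-hand side it sits on an alkyne carbon, on the right-hand side on a ring carbon of the new double bond, and on both sides that is directly on an atom whose bonds change.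

Both reaction energies are defined alike: the difference between the separate, relaxed molecules of the two sides, with the left-hand side subtracted; lower means more negative or less positive, and a lower member is named only where the two differ by more than 1.0 kcal/mol; structures are not part of the comparison: reactants and products are those of B3LYP-D3(BJ)/def2-SVP, and so are the harmonic frequencies; the four reaction energies are computed at B3LYP-D3(BJ)/def2-SVP for the gas phase; in the free energies the temperature is 298.15 K and each molecule is an ideal gas at 1 atm; a product that is one molecule has less free motion than the two reactants had, and only the free energy counts that loss of entropy. Taken in electronic energy, the reaction energy is -78.8 kcal/mol in the trifluoromethyl member's case and -77.5 kcal/mol in the bromo member's, so that the trifluoromethyl member lies 1.3 kcal/mol lower. The reaction energies in free energy are -62.3 kcal/mol (the trifluoromethyl member) and -62.0 kcal/mol (the bromo member), 0.3 kcal/mol from each other: no lower member is named. Subtracting the trifluoromethyl member's reaction energy from the bromo member's gives the energy of a formal exchange: the bromo member's reaction forwards, the trifluoromethyl member's backwards. On going from electronic energy to free energy the reaction energy of the trifluoromethyl member shifts by +16.5 kcal/mol, the one of the bromo member by +15.5 kcal/mol; the difference was +1.3 kcal/mol and becomes +0.3 kcal/mol: a change of 1.0 kcal/mol. For this class the count runs over 545 pairs, which draw on 374 reactions: a pair's difference changes by a median of 0.7 kcal/mol, against 17.7 kcal/mol for a reaction energy alone, both as sizes; in eight pairs out of ten the change is 1.6 kcal/mol or less; 468 pairs can be ranked in electronic energy, and in free energy the ranking is unchanged in 429, reversed in none and lost, as too close, in 39; that count includes this pair. In the case of one more pair from this class, no correction is applied: the difference in electronic energy is taken over in free energy, and eight times out of ten that misses by 1.6 kcal/mol or less; of the 468 ranked pairs the ranking survives in 429; the 0.7 kcal/mol of a difference compares with 17.7 kcal/mol for a reaction energy on its own: at least double; agreement between the two settings is counted; the accuracy of the harmonic treatment is a separate matter. For this pair the rule is off by 1.0 kcal/mol, a miss within the 1.6 kcal/mol that covers eight pairs in ten; the trifluoromethyl member lies lower in electronic energy, while in free energy no lower member can be named.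

How often such an estimate holds was counted on some computed cases of the class; for further cases it may hold less often.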